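Which bonds change when this boron compound meets an aldehyde, and how high is the barrier?

Start with the groups around the reacting atoms, as drawn. In `CO[B:9](OC)[CH2:1]/[CH:8]=[CH:6]\C` the boron atom B9 carries two methoxy groups and the methylene carbon C1. C1 is joined to C8, C8 is double-bonded to C6, and C6 bears a methyl group, so one carbon stands between boron and the alkene. C1 and that methyl group are drawn cis across the double bond. In `FC(F)[CH:2]=[O:3]` the aldehyde carbon C2 carries a difluoromethyl group and a hydrogen, and it is double-bonded to the oxygen O3.

Now set the product beside them: `CO[B:9](OC)[O:3][C@H:2](C(F)F)[C@H:6](C)[CH:8]=[CH2:1]`. Boron there carries three oxygens, those of the two methoxy groups and O3. C1 is now a terminal methylene carbon, double-bonded to C8. C6 holds its methyl group, a hydrogen, C8 and C2, while C2 holds the difluoromethyl group, a hydrogen, O3 and C6. Both C2 and C6 are stereocentres as drawn.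

Reading the two sides against each other gives the changes. Two bonds form, C6-C2 and B9-O3, and one breaks, C1-B9. C6-C8 drops to a single bond, C8-C1 rises to a double bond, and O3-C2 drops to a single bond. So the new carbon-carbon bond reaches the aldehyde carbon from the methyl-bearing end of the alkene, and boron passes from carbon to the aldehyde oxygen. Trace the atoms involved: B9 to C1, C1 to C8, C8 to C6, C6 to C2, C2 to O3, and O3 back to B9. At the saddle point these reacting atoms form a ring of six atoms, with a boat shape.

No structure was relaxed in a solvent: each number there rests on single points at the gas-phase geometries and is set against the gas phase; energies are electronic, at B3LYP-D3(BJ)/def2-SVP, the barrier counted from the complex of the two partners; 0.5 kcal/mol or less counts as about the same. For this boat the calculation finds a barrier of 13.9 kcal/mol in the gas phase. In acetonitrile the conductor-like model lowers the barrier by 0.5 kcal/mol and SMD lowers it by 0.3 kcal/mol: both count as about the same as in the gas phase. In toluene the conductor-like model lowers the barrier by 0.2 kcal/mol and SMD leaves it unchanged to the tenth of a kcal/mol: both count as about the same as in the gas phase. In the conductor-like model the barrier comes out about the same in acetonitrile and in toluene: 0.3 kcal/mol apart. The charges are IAO charges. The labelled atoms are the boron atom B9, the carbons C1, C8, C6 and C2, and the oxygen O3 as drawn: at them C6-C2 and B9-O3 form, C1-B9 breaks, C6-C8 and O3-C2 drop to single bonds, and C8-C1 rises to a double bond. At the transition state the labelled atoms bear 0.22 e less charge, signs aside, than at the reactant end of the path. In every 100 steps computed alike whose labelled atoms bear over 0.10 e less charge, signs aside, at the transition state, acetonitrile in the conductor-like model lowers the barrier in 31, raises it in 34 and leaves it about the same in 35: this step belongs to the 35 with about the same barrier; in SMD acetonitrile leaves this step's barrier about the same.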